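`CC[C-:5]([N+:6]#[C:7]C)[CH:2]=[C:3](C)[CH3:10]>>CC[C:5](/[N:6]=[CH:7]/C)=[CH:2]/[C:3](C)=[CH2:10]`

`C[C:7]#[N+:6][C-:5](c1c(F)c(F)c(F)c(F)c1F)[CH:2]=[C:3](C)[CH3:10]>>C/[CH:7]=[N:6]/[C:5](c1c(F)c(F)c(F)c(F)c1F)=[CH:2]\[C:3](C)=[CH2:10]`

The pair shown is made of two reactions of a single class: each time, from left to right as drawn, a [1,6] shift of hydrogen from a methyl group, cis to the dipole on the far carbon of the vinyl group, to the nitrile carbon of a C-vinyl nitrile ylide, giving a 2-azatriene.

One swap between the two structures: the ethyl member has an ethyl group on C5, and the pentafluorophenyl member has a benzene ring with five fluorines, bound to C5 through its sixth ring carbon. Left-hand side of each: a nitrile carbon C7 bearing a methyl group and triple-bonded to N6, which has the formal plus charge. N6 is singly bonded to C5, which has the formal minus charge. C5 also holds C2, and C2 is double-bonded to C3. C3 has two methyl groups, one of them C10, and H10 is the named hydrogen on C10. Right-hand side of each: a chain with no formal charges, in which C7 holds the former H10 and is double-bonded to N6. For both members the new bond is H10-C7 and the lost one is H10-C10. C10-C3 rises to a double bond, C2-C5 rises to a double bond, and C3-C2 drops to a single bond, which leaves a terminal methylene at C10. The changed group is on C5 on both sides, so it sits directly on an atom of C2-C5, a bond that changes. Counting from C5, C7 lies two bonds away along N6, and C10 lies three bonds away along C2 and C3.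

Both reaction energies are defined alike: the difference between the reactant and the product, each at its lowest located minimum, with the left-hand side subtracted; lower means further towards the negative; at 1.0 kcal/mol or less apart, two reaction energies are too close to call; neither the level nor the medium changes: each number is a reaction energy at B3LYP-D3(BJ)/def2-SVP in the gas phase; structures are not part of the comparison: reactants and products are those of B3LYP-D3(BJ)/def2-SVP, and so are the harmonic frequencies; each free energy is that of ideal gases at 1 atm and 298.15 K. In electronic energy, -21.8 kcal/mol is computed as the reaction energy of the ethyl member, -18.5 kcal/mol as that of the pentafluorophenyl member: a difference of 3.3 kcal/mol, and the ethyl member lies lower. Taken in free energy, the reaction energy is -19.6 kcal/mol in the ethyl member's case and -16.3 kcal/mol in the pentafluorophenyl member's; the ethyl member's reaction energy is the lower of the two, by 3.3 kcal/mol. The pentafluorophenyl member's reaction energy less the ethyl member's equals the energy of an exchange on paper, in which the pentafluorophenyl member's reaction runs forwards and the ethyl member's backwards. The step from electronic energy to free energy changes the reaction energy of the ethyl member by +2.2 kcal/mol and that of the pentafluorophenyl member by +2.2 kcal/mol: the difference stays at +3.3 kcal/mol, the same to the tenth. Within the class (123 counted pairs from 113 reactions), the median shift of a reaction energy is 2.1 kcal/mol in size, the median change of a difference 0.5 kcal/mol; eight in ten differences change by 1.0 kcal/mol or less; ranking is possible in electronic energy for 88 pairs: in free energy the ranking comes out the same in 78, opposite in none, too close to call in 10; the pairs counted for the class include this pair. Looking ahead to the next pair of this class, carry the difference in electronic energy over unchanged; eight times out of ten the difference in free energy lies within 1.0 kcal/mol of that; of the 88 ranked pairs the ranking survives in 78; one reaction energy alone shifts by 2.1 kcal/mol in the median, at least double the 0.5 kcal/mol of a difference; the accuracy of the harmonic treatment is not what these counts test. In this pair the difference is the same to the tenth at both settings, within the rule's 1.0 kcal/mol; the ranking is the same both times: the ethyl member lies lower in electronic energy and in free energy.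

How often such an estimate holds was counted on some computed cases of the class; for further cases it may hold less often.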